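For the step `Cc1ccc(/[CH:5]=[CH:4]\[CH2:7][B:9](C)C)cc1>>Cc1ccc([C@@H:5]([B:9](C)C)[CH:4]=[CH2:7])cc1`, which bonds change between which atoms, what stands at those atoms, and what is to be allowed for on the barrier of a next step of its class?

As drawn, from left to right, this step is a 1,3-borotropic shift of an allylboron compound.

The bond to be made is B9-C5, and the bond to be broken is B9-C7. Two further bonds change within the carbon chain: C4-C5 drops to a single bond, and C7-C4 rises to a double bond. The reacting atoms are thus the boron atom B9 and the three chain carbons C7, C4 and C5, with C7 and C5 as the two ends of the chain and C4 as its middle.

In the reactant, C7 is a methylene carbon bound to B9 and to C4. C4 and C5 each carry one hydrogen and are joined by a double bond, drawn cis: C7 on the one carbon and the benzene ring on the other stand on the same side of it. The benzene ring is attached at C5 and carries a methyl group para to that attachment. B9 carries two methyl groups beside C7, which gives it three carbon neighbours and no other substituent. The two methyl groups on boron, the benzene ring and its methyl group are the same on both sides of the reaction, and no hydrogen changes its atom.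

In the product, C5 bears its hydrogen, the benzene ring, C4 and now B9, and is a stereocentre, drawn as one enantiomer. C7 is now a terminal methylene carbon, the end of a vinyl group on C5.

Geometries from B3LYP-D3(BJ)/def2-SVP; on them electronic energies in the gas phase, barriers from the reactant at its lowest located minimum. Between B3LYP-D3(BJ)/def2-SVP and B3LYP-D3(BJ)/def2-TZVP this step's barrier moves by +1.8 kcal/mol: from 16.8 kcal/mol to 18.6 kcal/mol. The 47 steps of its class computed alike show +2.2 kcal/mol in the median for that change, eight of ten between +1.4 kcal/mol and +2.6 kcal/mol: this step lies inside that span. What to allow for on a next step of this class computed alike: 0.8 kcal/mol around the barrier at B3LYP-D3(BJ)/def2-SVP with the class's median added, as in eight of ten or more of these steps. This step's own sum, 19.0 kcal/mol, misses its barrier at B3LYP-D3(BJ)/def2-TZVP by 0.4 kcal/mol: within the allowance.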